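In `O=[C:2]=[N:9][O:7][CH2:6]O` the methylene carbon C6 hangs on the oxygen O7, and O7 is bonded to the nitrogen N9 of an isocyanate unit whose carbon is C2. In the product `O=[C:2]1[N:9]([CH2:6]O)[O:7]1` C6 stands on N9, and O7, N9 and C2 make a ring of three atoms. Reading one drawing against the other, C6-O7 breaks, C6-N9 forms and O7-C2 forms, while N9-C2 drops to a single bond. The hydroxyl group on C6 and the outer oxygen on C2 are drawn the same on both sides. At the saddle point the reacting atoms C6, O7, C2 and N9 form a ring of four atoms. Which other reactions change the same bonds, and what can they tell about the height of this barrier before this case is looked at by itself?

What makes these reactions one class: C6-N9 and O7-C2 form, C6-O7 breaks, and N9-C2 changes its bond order; one reactant molecule; the RGD1 data set, computed anew at B3LYP-D3(BJ)/def2-SVP. Nothing else is shared by rule. The numbers of the class are counted over 47 of the reactions of this class from the RGD1 data set that we have computed anew, each with a path of our own that joins its two ends.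

A chemist who borrows a number from relatives wants to know how far to trust it. To have the terms clear, energies are given in electronic energy at ωB97M-V/def2-TZVP//B3LYP-D3(BJ)/def2-SVP in the gas phase, unless something else is named, and a barrier is counted from the minimum at the reactant end of the path. How close does the card come when it is tried on its own members? The test yields a mean absolute error of 12.3 kcal/mol for the card's own estimate of the barrier in electronic energy (the median of the other members), each member left out in turn. As a count of close hits, for 2% of the members the left-out estimate lies within two kcal/mol of the calculated barrier.

With that warning in mind, where does the class lie? Its anchor is a median barrier of the class of 63.2 kcal/mol in electronic energy above the minimum at the reactant end of the path. Toward the top of the spread stands a 90th-percentile barrier of the class of 82.3 kcal/mol.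

What does this give for the rearrangement drawn above? Here the class card's estimate of 62.8 kcal/mol for the barrier in electronic energy above the minimum at the reactant end of the path at ωB97M-V/def2-TZVP//B3LYP-D3(BJ)/def2-SVP in the gas phase, made without this reaction, came out 6.8 kcal/mol too low. The calculation on the reaction itself finds a barrier of 69.6 kcal/mol in electronic energy above the minimum at the reactant end of the path at ωB97M-V/def2-TZVP//B3LYP-D3(BJ)/def2-SVP in the gas phase. From one end of the path to the other it finds a reaction energy of 6.4 kcal/mol in electronic energy between the minima at the two ends of the path at ωB97M-V/def2-TZVP//B3LYP-D3(BJ)/def2-SVP in the gas phase.

The remaining question is the shape of the saddle point: how far apart are the atoms of the three bonds that are made and broken? Over the transition states of the relatives the card has a median C6-O7 length of 2.18 Å at the transition states of the class and a median O7-C2 length of 1.72 Å. For the bond that breaks, the class card's estimate of 2.17 Å for C6-O7 at the transition state, made without this reaction, came out 0.01 Å too short. For the bond that carries C6 over to nitrogen, the class card's estimate of 2.18 Å for C6-N9 at the transition state, made without this reaction, came out 0.03 Å too short. For the bond that closes the small ring, the class card's estimate of 1.72 Å for O7-C2 at the transition state, made without this reaction, came out 0.34 Å too long. The optimised saddle point of this reaction has C6-N9 at 2.21 Å and O7-C2 at 1.38 Å and C6-O7 at 2.18 Å at the transition state. Set side by side, C6-O7 at the transition state, 2.18 Å, is longer than O7-C2, 1.38 Å.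

How far has each bond come at that point? For this, by bond order is meant the Wiberg bond order in the IAO basis, at B3LYP-D3(BJ)/def2-SVP. Between the two new bonds, at the transition state, C6-N9 is less advanced than O7-C2. Between the ring closure and the bond that is given up, at the transition state, O7-C2 and C6-O7 are about equally far along. As for its place on the path, this is a late transition state.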